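Look first at the ring that all four members share, `O=c1o[cH:9][cH:8][cH:4][c:7]1F`. C7 carries the fluorine and stands next to the carbonyl carbon; C9 carries a hydrogen and stands next to the ring oxygen. Now the partner, which comes in four forms: `CO[C:2]#[C:6]C` for the methoxy member, `C[C:6]#[C:2]c1ccccc1` for the phenyl member, `CS[C:2]#[C:6]C` for the methylthio member and `C[C:6]#[C:2]Br` for the bromo member. What do you see on the triple bond? C6 bears a methyl group in every one of them, and C2 bears the group that varies.

Which atom touches C2? In the methoxy member it is oxygen and in the methylthio member sulfur, each with a methyl group on its far side. You can treat those two as a pair. In the phenyl member a ring carbon sits on C2, and in the bromo member a single bromine atom does; each of these stands by itself.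

What happens to these atoms? Take the methoxy member as drawn: `O=c1o[cH:9][cH:8][cH:4][c:7]1F.CO[C:2]#[C:6]C>>CO[C:2]1=[C:6](C)[C@:7]2(F)C(=O)O[C@H:9]1[CH:8]=[CH:4]2`. The new bonds are C7-C6 and C9-C2. In all four members the carbon with the fluorine joins the carbon with the methyl group, and C9 joins the carbon with the varying group. That group stays directly on a reacting atom. In the same step C4-C8 rises to a double bond, C2-C6 drops from a triple to a double bond, and C4-C7 and C8-C9 drop to single bonds.

Three questions are open. How high is the barrier for each group on C2? Which other quantity goes along with it? And how far has each new bond come at the transition state?

Take the height first. A word on the energies you are about to see: barriers are counted from the separated molecules; unless something else is named they are given in electronic energy, in the gas phase, at ωB97M-V/def2-TZVP//B3LYP-D3(BJ)/def2-SVP. In the calculation, in rising order of the barrier in electronic energy above the separated molecules at ωB97M-V/def2-TZVP//B3LYP-D3(BJ)/def2-SVP in the gas phase: the methoxy member, 19.0 kcal/mol, and the methylthio member, 19.3 kcal/mol, about the same; the bromo member, 20.7 kcal/mol, and the phenyl member, 21.5 kcal/mol, about the same. Between them lies a range of 2.5 kcal/mol between the lowest and the highest value of the barrier in electronic energy above the separated molecules at ωB97M-V/def2-TZVP//B3LYP-D3(BJ)/def2-SVP in the gas phase in the series.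

Now the energy of the whole reaction. The calculation sets the four side by side, in rising order of the reaction energy in electronic energy between the separate, relaxed molecules of the two sides at ωB97M-V/def2-TZVP//B3LYP-D3(BJ)/def2-SVP in the gas phase: the methoxy member, -47.1 kcal/mol; the bromo member, -45.7 kcal/mol; the methylthio member, -41.3 kcal/mol; the phenyl member, -39.7 kcal/mol. Does the reaction energy go along with the barrier here?

Among the four members, in three of the four pairs that differ in both, the lower barrier in electronic energy above the separated molecules at ωB97M-V/def2-TZVP//B3LYP-D3(BJ)/def2-SVP in the gas phase goes with the lower reaction energy between the separate, relaxed molecules of the two sides, in the other one with the higher.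

Next comes the geometry of the transition state. Measure C7-C6 across the members: in rising order of the length of C7-C6 at the transition state: the phenyl member, 2.24 Å; the methylthio member, 2.33 Å; the bromo member, 2.43 Å; the methoxy member, 2.50 Å. And does that distance go along with the barrier?

Among the four members, in three of the four pairs that differ in both, the lower barrier in electronic energy above the separated molecules at ωB97M-V/def2-TZVP//B3LYP-D3(BJ)/def2-SVP in the gas phase goes with the longer C7-C6 distance at the transition state, in the other one with the shorter.

The other new bond is C9-C2, and its distances run in rising order of the length of C9-C2 at the transition state: the methoxy member, 2.06 Å; the bromo member, 2.13 Å, and the methylthio member, 2.15 Å, about the same; the phenyl member, 2.19 Å.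

How far has each bond come? You need one definition here: by bond order is meant the Wiberg bond order in the IAO basis, by charge the IAO charge, at B3LYP-D3(BJ)/def2-SVP. Across the series, the transition state is early in all four members. Start with the methoxy member, where C7-C6 has covered 22% of the way to its product bond order at the transition state of the methoxy member, and C9-C2 has covered 40% of the way to its product bond order. At the transition state of the methoxy member, C7-C6 is less advanced than C9-C2. Now the phenyl member, where C7-C6 has covered 32% of the way to its product bond order at the transition state of the phenyl member, and C9-C2 has covered 35% of the way to its product bond order. For this one, at the transition state of the phenyl member, C9-C2 and C7-C6 are about equally far along. Then the methylthio member: C7-C6 has covered 28% of the way to its product bond order at the transition state of the methylthio member, and C9-C2 has covered 37% of the way to its product bond order. Finally the bromo member: C7-C6 has covered 24% of the way to its product bond order at the transition state of the bromo member, and C9-C2 has covered 38% of the way to its product bond order.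

One quantity remains, the charge on the atom that holds the varying group. The optimised structures carry a charge of 0.11 e on C2 at the transition state of the methoxy member and a charge of -0.06 e on C2 at the transition state of the phenyl member. Beside these stand a charge of -0.22 e on C2 at the transition state of the methylthio member and a charge of -0.20 e on C2 at the transition state of the bromo member. Does the charge on C2 go along with the barrier?

Among the four members, in two of the three pairs that differ in both, the lower barrier in electronic energy above the separated molecules at ωB97M-V/def2-TZVP//B3LYP-D3(BJ)/def2-SVP in the gas phase goes with the more positive charge on C2 at the transition state, in the other one with the more negative: the two do not go one way together; in one further pair the barrier differs though that charge does not.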